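`O=[C:3]1[CH2:7][C@:5](c2ccccc2)(C2CCC2)[O:4]1`

Bonds C7-C3 and C5-O4 are the ones to look for in this reaction: `O=[C:3]1[CH2:7][C@:5](c2ccccc2)(C2CCC2)[O:4]1>>O=[C:3]=[O:4].c1ccc([C:5](C2CCC2)=[CH2:7])cc1`. As drawn, from left to right, this step is a loss of carbon dioxide from a beta-lactone ([2+2] cycloreversion to an alkene). What happens to those two bonds? Both break, and you will find no pair of atoms joined on the right that was apart on the left. What is the molecule on the left? It is `O=[C:3]1[CH2:7][C@:5](c2ccccc2)(C2CCC2)[O:4]1`, with a four-membered ring of three carbons and one oxygen. In that ring C3 is the carbonyl carbon: it carries a doubly bonded oxygen outside the ring, and its single bonds go to O4 and C7. C7 is a methylene group with two hydrogens, joined to C3 and C5. C5 carries four different partners: O4, C7, a phenyl group and a cyclobutyl group. It is the stereocentre of the drawing. And the right side? You get two molecules. One is carbon dioxide, `O=[C:3]=[O:4]`: it holds C3 and both of its oxygens, and O4-C3 rises to a double bond. The other is the alkene `[CH2:7]=[C:5](c1ccccc1)C1CCC1`: C7-C5 rises to a double bond, with the phenyl and cyclobutyl groups on C5. What has become of the stereocentre? C5 now has three partners, and the alkene as drawn has no stereocentre. A reaction energy is the difference between the separate, relaxed molecules of the two sides; electronic energies in the gas phase are used throughout; one set of geometries, optimised at B3LYP-D3(BJ)/def2-SVP, serves both levels. For this step the calculation gives a reaction energy of -6.5 kcal/mol at B3LYP-D3(BJ)/def2-SVP and of -5.4 kcal/mol at ωB97M-V/def2-TZVP; that is a shift of +1.1 kcal/mol. Within the class, over 172 counted steps, the median shift is +1.2 kcal/mol and eight of ten fall between +0.3 kcal/mol and +1.7 kcal/mol; this step is among those counted and lies inside that span. For a further step in this class, its reaction energy at B3LYP-D3(BJ)/def2-SVP plus 1.2 kcal/mol stands for the one at ωB97M-V/def2-TZVP, with a margin of 0.9 kcal/mol, that span's farthest reach from its median; that margin is on the change of level alone. Applied to this step, the rule turns -6.5 kcal/mol into -5.3 kcal/mol (plus 1.2 kcal/mol), against -5.4 kcal/mol at ωB97M-V/def2-TZVP; the difference, 0.1 kcal/mol, is inside the margin.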